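`CC(C)(C)Oc1cc[c:2]([N:9]=[N+:4]=[N-:7])[n:1]c1`

The bonds to reckon with are N1-N7, C2-N9, N4-N7 and N4-N9, and the reaction as drawn is `CC(C)(C)Oc1cc[c:2]([N:9]=[N+:4]=[N-:7])[n:1]c1>>CC(C)(C)Oc1cc[c:2]2[n:9][n:4][n:7][n:1]2c1`. Start on the left side. It shows a six-membered ring of five carbons and one nitrogen, with an azide group on C2, the carbon right beside the ring nitrogen N1, and a tert-butoxy group on the ring carbon across from C2. The azide chain runs from C2 through N9 and N4 to N7. N9 is the nitrogen joined to C2, N4 is the middle nitrogen with a formal plus charge, and N7 is the free end with a formal minus charge. N1 and N7 share no bond on this side, yet the chain starts on the carbon next to N1, so a bond between N7 and N1 closes a ring.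

Now the right side. Count round the new ring: C2, N9, N4, N7, N1, five atoms in all, four of them nitrogen. This is a tetrazole ring fused to the original six-membered ring, with C2 and N1 as the shared atoms. The formal charges on N4 and N7 are gone, and N1 now has three bonded neighbours where it had two.

So N1-N7 is the one bond that forms. No bond breaks outright in this step, and no atom leaves: reactant and product are the same set of atoms, joined up differently. C2-N9, drawn single on the left, gains double-bond character as part of the new ring. N4-N7 and N4-N9, drawn double in the azide group, give up double-bond character. The tert-butoxy group carries no label, and no bond in it changes.

How high is the barrier to this ring closure?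

Energies are electronic, at B3LYP-D3(BJ)/def2-SVP; the barrier is counted from the minimum at the reactant end of the path; each number in a solvent rests on single points at the gas-phase geometries and is set against the gas phase; 0.5 kcal/mol or less counts as about the same. The calculation gives this ring closure a barrier of 20.7 kcal/mol in the gas phase. In acetonitrile the conductor-like model lowers the barrier by 1.6 kcal/mol and SMD lowers it by 2.4 kcal/mol. In toluene the conductor-like model lowers the barrier by 0.8 kcal/mol and SMD lowers it by 1.5 kcal/mol. Acetonitrile leaves the barrier 0.8 kcal/mol below where toluene leaves it, both in the conductor-like model. The charges are IAO charges. The labelled atoms are the ring nitrogen N1, the ring carbon C2 and the azide nitrogens N9, N4 and N7, and the bonds that change at them are N1-N7, which forms, C2-N9, which gains double-bond character, and N4-N7 and N4-N9, which give up double-bond character. Signs aside, the labelled atoms bear 0.36 e less charge at the transition state than at the reactant end of the path. Take 100 steps computed alike whose labelled atoms bear over 0.10 e less charge, signs aside, at the transition state: acetonitrile in the conductor-like model lowers the barrier in 31 of them, leaves it about the same in 35 and raises it in 34; this step is among the 31 with the lower barrier; in SMD acetonitrile lowers this step's barrier.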